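`[H]/N=[C:8]1\N[N:3]1C.[H][H]`

Notes to self on the hydrogenolysis of the small ring. The forecaster's first thought on seeing the structures was that dihydrogen would have to add over a ring bond through a four-centre arrangement. The forecaster reasoned that additions of this type are electronically unfavourable, and it reasoned that the strong bond between the two hydrogens would have to be polarised and broken with no catalyst. That alone should make the barrier high. The forecaster thought that some features would bring it down again. It reasoned that C8 could take up Ha as something hydride-like, because cleavage of the ring bond should build cationic character at carbon that the neighbouring nitrogens would stabilise. It reasoned that N3, with its lone pair, could accept Hb as something proton-like. From these two sides the forecaster concluded that the barrier should sit toward the bottom of the range it expected for such additions.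

On geometry, the forecaster argued that the ring would have to open before dihydrogen could span N3 and C8, so the ring bond was expected to be strongly stretched at the saddle point. Ha was expected to be partly bound to C8, at a distance beyond a normal bond to hydrogen but clearly interacting. On position, the forecaster thought that a strongly downhill step should have a reactant-like transition state. It reasoned that the stretched ring bond would pull the other way, but it judged that the hydrogen transfer would be incomplete. It concluded that the transition state should be early.

Now my own reading of the drawings. The reactants are `[H]/N=[C:8]1\N[N:3]1C` and `[H][H]`, and the product is `[H]/N=[CH:8]/N[NH:3]C`. The first reactant holds a three-membered ring made of C8, N3 and one further nitrogen; N3 bears the methyl group, and C8 bears the exocyclic imine. Between reactant and product C8-Ha forms and N3-Hb forms, while Hb-Ha breaks and N3-C8 breaks. The product is an open chain. At the saddle point the reacting atoms form a ring of four atoms.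

The RGD1 data set gives the saddle point and the energies: electronic energies at B3LYP-D3/TZVP in the gas phase, each side as the set optimised it, each molecule on its own. Ours, on the set's geometries, are the bond orders (Wiberg, IAO basis) and the IAO charges, at B3LYP-D3(BJ)/def2-SVP. The set assigned the saddle point to this reaction with a trained classifier, and it reports no path followed from it at a DFT level.

The ring bond comes up for inspection at once. The optimised saddle point has an N3-C8 distance of 1.49 Å at the transition state, and the forecast of 2.00 Å for N3-C8 was 0.51 Å too long. Its Wiberg value is a bond order of 0.81 for N3-C8. Next the new bond to carbon, for which the geometry shows a C8-Ha distance of 1.74 Å. On that contact, the forecast of 1.45 Å for C8-Ha was 0.29 Å too short. The other two distances at the four-membered ring are an N3-Hb distance of 1.18 Å and an Hb-Ha distance of 1.21 Å.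

How far has each bond come in bond order? For the two forming bonds: C8-Ha stands at 31% of its change in bond order, and N3-Hb stands at 58% of its change in bond order. For the two breaking bonds: Hb-Ha stands at 71% of its change in bond order, and N3-C8 stands at 22% of its change in bond order. Hb-Ha is further along than N3-C8 at the transition state, and N3-Hb is further along than C8-Ha at the transition state. Worth keeping beside these is a synchronicity of 0.72 at the transition state. On average the four forming and breaking bonds stand at 45% of their change in bond order at the transition state. The blind forecast that the transition state would be early does not hold: the transition state is central.

Energies close the notes. The step comes with a reaction energy of -50.8 kcal/mol. For the way back the data set has a reverse barrier of 112.2 kcal/mol above the product. In the forward direction the calculation finds a barrier of 61.4 kcal/mol above the separate reactants. Regarding this height, the blind forecast of 60.0 kcal/mol for the barrier was 1.4 kcal/mol too low, which counts as a hit.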